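Question: for the step `Br[C:9]#[N+:5][O-:6].CN(C)/[CH:8]=[CH:2]/C=O>>CN(C)[C@@H:8]1[O:6][N:5]=[C:9](Br)[C@H:2]1C=O`, which bonds change, and how high is its barrier?

On the nitrile oxide `[O-:6][N+:5]#[C:9]Br`, C9 carries a bromine atom and is triply bonded to N5, and N5 is joined to O6; N5 bears a formal positive charge and O6 a formal negative charge. On the alkene `CN(C)/[CH:8]=[CH:2]/C=O`, C8 carries the dimethylamino group, C2 carries the formyl group, and a double bond joins C8 to C2, drawn trans. Each of these two carbons also bears one hydrogen. The bromine atom stands directly on a reacting carbon, while the nitrogen of the amino group and the carbonyl carbon of the formyl group stand next to the reacting alkene carbons. The chain C9, N5, O6 offers two ends, C9 and O6, and the alkene offers two carbons, C8 and C2, so joining end to carbon closes a ring.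

Which end meets which carbon is drawn in the product `CN(C)[C@@H:8]1[O:6][N:5]=[C:9](Br)[C@H:2]1C=O`: O6 stands on C8, the carbon with the dimethylamino group, and C9 stands on C2, the carbon with the formyl group. The product ring has five atoms, namely C8, O6, N5, C9 and C2. C9-C2 forms and O6-C8 forms, in the same step. C9-N5 drops to a double bond, and C2-C8 drops to a single bond. The bromine atom stays on C9, the formyl group on C2 and the dimethylamino group on C8, and the product is drawn with no formal charges. C8 and C2 are stereocentres as drawn, each with four single bonds. At the saddle point, the reacting atoms form a ring of five atoms.

Energies are electronic, at B3LYP-D3(BJ)/def2-SVP; the barrier is counted from the complex of the two partners; each number in a solvent rests on single points at the gas-phase geometries and is set against the gas phase; 0.5 kcal/mol or less counts as about the same. The calculation finds a barrier of 12.2 kcal/mol in the gas phase. For acetonitrile, the conductor-like model lowers the barrier by 2.2 kcal/mol; SMD lowers it by 3.3 kcal/mol. For toluene, the conductor-like model lowers the barrier by 1.2 kcal/mol; SMD lowers it by 1.5 kcal/mol. Of the two solvents in the conductor-like model, acetonitrile gives the lower barrier, by 1.0 kcal/mol. The charges are IAO charges. The labelled atoms are C9, N5 and O6 of the nitrile oxide and C8 and C2 of the alkene; at them C9-C2 and O6-C8 form, C9-N5 drops to a double bond and C2-C8 drops to a single bond. The labelled atoms bear 0.19 e less charge, whatever its sign, at the transition state than at the reactant end of the path. Take 100 steps computed alike whose labelled atoms bear over 0.10 e less charge, signs aside, at the transition state: acetonitrile in the conductor-like model lowers the barrier in 31 of them, leaves it about the same in 36 and raises it in 33; this step is among the 31 with the lower barrier; in SMD acetonitrile lowers this step's barrier.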